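`C=C/[CH:9]=[C:2](c1cccc(C#N)c1)\[CH:7]=[CH:3]/[CH3:4]`

H4 sits on the methyl carbon C4, at one end of a chain that runs through C3, C7 and C2 to C9. C2, next to C9, carries a benzene ring with a cyano group, and C9 carries a vinyl group. The reaction as drawn is `C=C/[CH:9]=[C:2](c1cccc(C#N)c1)\[CH:7]=[CH:3]/[CH3:4]>>C=C[CH2:9]/[C:2](c1cccc(C#N)c1)=[CH:7]\[CH:3]=[CH2:4]`. As drawn, from left to right, this step is a [1,5]-sigmatropic hydrogen shift. H4-C4 breaks and H4-C9 forms; C4-C3 and C7-C2 rise to double bonds, while C3-C7 and C2-C9 drop to single bonds.

The forecaster reasoned that the cost of the step would lie in a hydrogen partly bonded to two carbons at once. The forecaster expected the aryl group on C2 to give the saddle point a slight stabilisation. The forecaster reasoned that neither C4 nor C9 had a polarizing group. The vinyl group on C9 should open no cheaper route. The forecaster expected the step to be uphill. It reasoned that the new saturated carbon C9 would cost one unit of conjugation. It also expected a loss from an internal alkene giving way to a terminal one.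

From here on, the level is ωB97M-V/def2-TZVP//B3LYP-D3(BJ)/def2-SVP in the gas phase and the energies are given in electronic energy, unless something else is named; a barrier is counted from the reactant at its lowest located minimum. The calculation finds a 40.6 kcal/mol barrier in electronic energy above the reactant at its lowest located minimum at ωB97M-V/def2-TZVP//B3LYP-D3(BJ)/def2-SVP in the gas phase. The blind forecast of 33.0 kcal/mol for the barrier in electronic energy above the reactant at its lowest located minimum at ωB97M-V/def2-TZVP//B3LYP-D3(BJ)/def2-SVP in the gas phase came out 7.6 kcal/mol too low.

Zero-point energy enters next, with a 37.7 kcal/mol barrier in electronic energy with zero-point energy above the reactant at its lowest located minimum at ωB97M-V/def2-TZVP//B3LYP-D3(BJ)/def2-SVP in the gas phase. Enthalpy brings a 36.9 kcal/mol barrier in enthalpy above the reactant at its lowest located minimum at ωB97M-V/def2-TZVP//B3LYP-D3(BJ)/def2-SVP in the gas phase. Read as shifts, going from electronic energy to electronic energy with zero-point energy at B3LYP-D3(BJ)/def2-SVP in the gas phase lowers the barrier, counted from the reactant at its lowest located minimum, by 3.0 kcal/mol, and going from electronic energy to enthalpy at B3LYP-D3(BJ)/def2-SVP in the gas phase lowers the barrier, counted from the reactant at its lowest located minimum, by 3.7 kcal/mol. The free energy of activation is the free-energy difference between the saddle point and the reactant, the quantity that enters the rate constant of the step. The harmonic treatment gives a 38.6 kcal/mol barrier in free energy (harmonic, 1 atm) above the reactant at its lowest located minimum at ωB97M-V/def2-TZVP//B3LYP-D3(BJ)/def2-SVP in the gas phase. Moving the standard state leaves a 38.6 kcal/mol barrier in free energy (harmonic, 1 M) above the reactant at its lowest located minimum at ωB97M-V/def2-TZVP//B3LYP-D3(BJ)/def2-SVP in the gas phase. Treating the low modes after Grimme gives a 38.4 kcal/mol barrier in free energy (low modes after Grimme, 1 atm) above the reactant at its lowest located minimum at ωB97M-V/def2-TZVP//B3LYP-D3(BJ)/def2-SVP in the gas phase. With the other standard state, the calculation has a 38.4 kcal/mol barrier in free energy (low modes after Grimme, 1 M) above the reactant at its lowest located minimum at ωB97M-V/def2-TZVP//B3LYP-D3(BJ)/def2-SVP in the gas phase. As shifts, going from electronic energy to free energy (harmonic, 1 atm) at B3LYP-D3(BJ)/def2-SVP in the gas phase lowers the barrier, counted from the reactant at its lowest located minimum, by 2.1 kcal/mol, and going from electronic energy to free energy (low modes after Grimme, 1 atm) at B3LYP-D3(BJ)/def2-SVP in the gas phase lowers the barrier, counted from the reactant at its lowest located minimum, by 2.2 kcal/mol.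

The same geometries can be scored again with other methods: with the saddle point and the minima on both sides kept as optimised at B3LYP-D3(BJ)/def2-SVP, the barrier in electronic energy above the reactant at its lowest located minimum in the gas phase comes to 37.7 kcal/mol at B3LYP-D3(BJ)/def2-SVP, 40.5 kcal/mol at M06-2X/6-311+G(d,p), 40.5 kcal/mol at M06-2X/6-31G(d), 40.8 kcal/mol at M06-2X/def2-TZVP and 40.6 kcal/mol at ωB97M-V/def2-TZVP. Counted as shifts, set against B3LYP-D3(BJ)/def2-SVP, M06-2X/6-31G(d)//B3LYP-D3(BJ)/def2-SVP raises the barrier, counted from the reactant at its lowest located minimum, by 2.8 kcal/mol, both in electronic energy in the gas phase, and set against B3LYP-D3(BJ)/def2-SVP, M06-2X/6-311+G(d,p)//B3LYP-D3(BJ)/def2-SVP raises the barrier, counted from the reactant at its lowest located minimum, by 2.7 kcal/mol, both in electronic energy in the gas phase. Likewise, set against B3LYP-D3(BJ)/def2-SVP, M06-2X/def2-TZVP//B3LYP-D3(BJ)/def2-SVP raises the barrier, counted from the reactant at its lowest located minimum, by 3.1 kcal/mol, both in electronic energy in the gas phase.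

The step ends with a reaction energy in electronic energy between the minima at the two ends of the path at ωB97M-V/def2-TZVP//B3LYP-D3(BJ)/def2-SVP in the gas phase that comes to 1.6 kcal/mol. Beside it stands a reaction energy in electronic energy between the minima at the two ends of the path at B3LYP-D3(BJ)/def2-SVP in the gas phase that comes to 3.1 kcal/mol. The calculation also has a reaction energy in electronic energy between the separate, relaxed molecules of the two sides at ωB97M-V/def2-TZVP//B3LYP-D3(BJ)/def2-SVP in the gas phase that comes to 3.6 kcal/mol. The blind forecast of 5.0 kcal/mol for the reaction energy in electronic energy between the separate, relaxed molecules of the two sides at ωB97M-V/def2-TZVP//B3LYP-D3(BJ)/def2-SVP in the gas phase came out 1.4 kcal/mol too high, which counts as a hit.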